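Bonds to sort out in `CC[C:1]#[C:3][CH2:8][O:5][S:4]Cc1ccccc1>>CC[C:1](=[C:3]=[CH2:8])[S@:4](Cc1ccccc1)=[O:5]`: C1-S4 is new on the product side and C8-O5 is gone. The step drawn here, read from left to right, is a [2,3]-sigmatropic rearrangement of a propargylic sulfenate to an allenyl sulfoxide. On the left sits an open chain. C1 and C3 are the two alkyne carbons, joined by a triple bond; C1 carries an ethyl group, and C3 carries C8, a methylene carbon. C8 is bonded to O5 and O5 to S4. S4 has two single bonds here, one to O5 and one to the methylene carbon of a benzyl group. On the right, C1, C3 and C8 make up an allene with two cumulated double bonds. C3 is its middle carbon and bears no hydrogen or other group, C8 is its methylene end, and C1 bears S4 as its second substituent. C1-C3, a triple bond on the left, is a double bond here, and C3-C8 rises to a double bond. S4 now has three substituents: C1, the benzyl carbon and O5. O5-S4 rises to a double bond, and O5 is a terminal oxygen bonded to sulfur alone. The sulfur of the product is drawn as a stereocentre with a defined configuration. At the transition state the reacting atoms form a ring of five atoms. The geometries come from B3LYP-D3(BJ)/def2-SVP and stay the same at both levels; each reaction energy is taken between the reactant and the product, each at its lowest located minimum; the comparison is of electronic energies in the gas phase. From B3LYP-D3(BJ)/def2-SVP to ωB97M-V/def2-TZVP this step's reaction energy goes from 3.5 kcal/mol to -3.6 kcal/mol, a shift of -7.1 kcal/mol; the reaction energy's sign turns between the two levels. For this class (89 counted steps), the median shift is -7.8 kcal/mol and eight of ten fall between -9.2 kcal/mol and -6.7 kcal/mol; among those counted, this step lies inside that span. With a further step of this class in hand, the estimate of the reaction energy at ωB97M-V/def2-TZVP is the value at B3LYP-D3(BJ)/def2-SVP less 7.8 kcal/mol; 1.4 kcal/mol is the margin (how far that span reaches from its median); what the margin covers is the shift's spread among the counted steps, not the error of either level. Applied to this step, the rule turns 3.5 kcal/mol into -4.3 kcal/mol (less 7.8 kcal/mol); the calculation at ωB97M-V/def2-TZVP has -3.6 kcal/mol, a gap of 0.7 kcal/mol, inside the margin.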